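`C[O:4][C:6](C)(C)C[CH:5]=[CH2:7]`

Let us begin with what stands on the board. C6 is a tertiary carbon: it carries two methyl groups and the methoxy oxygen O4, and one methylene links it to C5. C5 is the internal carbon of a terminal alkene, and C7 is its methylene end. We write the reaction as `C[O:4][C:6](C)(C)C[CH:5]=[CH2:7]>>C[O:4][CH2:7][C@H:5]1C[C:6]1(C)C`. Reading the two sides against each other, C6-C5 forms, C7-O4 forms and C6-O4 breaks, while C5-C7 drops to a single bond. So the methoxy group moves from C6 to C7. The product has a three-membered ring, with the two methyl groups on one of its corners.

What should happen here? The forecaster reasoned that C6-O4 was the weakest link at a tertiary centre. Stretching it should place on C6 a positive charge that the two methyl groups would stabilise. The oxygen should keep its electron pair and stay close; the forecaster mistakenly put this closeness down to a tether, though C6-O4 is the methoxy group's only bond to the chain. C5 should then bond to C6, and the forecaster mistakenly had the double bond's electrons shift onto C7 for O4 to recapture; in such a picture they form C6-C5, and it is the positive charge that shifts onto C7. The forecaster concluded that C6-O4 would change before C6-C5. The forecaster argued that the gas-phase path would pass through an ion-pair-like region, and that the barrier would be the price of that passage. The forecaster pictured a transition state roughly midway between the two ends. The path should run in two stages through that single transition state, with ring closure and recapture as a distinct phase behind the saddle.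

Now we walk along the path from the reactant end. Barriers are counted from the minimum at the reactant end of the path; unless something else is named they are given in electronic energy, in the gas phase, at B3LYP-D3(BJ)/def2-SVP. Bond orders are Wiberg bond orders in the IAO basis. The atoms to watch are C6, O4 and C5. 2% into the stretch of the path in which the bonds change, the electronic energy at B3LYP-D3(BJ)/def2-SVP in the gas phase stands at 31.6 kcal/mol above the minimum at the reactant end of the path; C6-C5 is 2.42 Å long (bond order 0.01), C7-O4 is 2.23 Å long (0.07), C6-O4 is 1.62 Å long (0.85).

Where does the transition state lie? The transition state comes at 42% of the stretch of the path in which the bonds change. The blind forecast that the transition state would be central holds: judged by how far the bond changes have come at the transition state, 52% on average (under 40% early, over 60% late), the transition state is central; the per cent of the stretch says where it lies on the way, which is another measure.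

How high is this saddle? It comes out as a barrier of 80.4 kcal/mol in electronic energy above the minimum at the reactant end of the path at ωB97M-V/def2-TZVP//B3LYP-D3(BJ)/def2-SVP in the gas phase. The energies of the path itself give a barrier of 74.9 kcal/mol in electronic energy above the minimum at the reactant end of the path at B3LYP-D3(BJ)/def2-SVP in the gas phase. The blind forecast of 48.0 kcal/mol for the barrier in electronic energy above the minimum at the reactant end of the path at B3LYP-D3(BJ)/def2-SVP in the gas phase lies 26.9 kcal/mol under the calculated value.

Now we compare C6-O4 with C7-O4 at the saddle. At the transition state, C6-O4 and C7-O4 are about equally far along. C6-C5 is the bond left to compare. At the transition state, C6-O4 is further along than C6-C5. Concerning the sequence, the blind forecast that C6-O4 would change before C6-C5 along the path has the numbers leaning in its favour: they put C6-O4 ahead, though not by enough on every measure for a firm call. The forecast that the path would run in two stages does not hold: the path runs in one stage.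

C6 and C5 are the atoms to read next. 76% into the stretch of the path in which the bonds change, the electronic energy at B3LYP-D3(BJ)/def2-SVP in the gas phase stands at 56.5 kcal/mol above the minimum at the reactant end of the path; C6-C5 is 2.12 Å long (bond order 0.69), C7-O4 is 1.45 Å long (0.89), C6-O4 is 2.51 Å long (0.05). At 76% of that stretch the path is not yet at its end: the energy there lies 52.7 kcal/mol above the minimum at the product end of the path. Then comes a reaction energy in electronic energy between the minima at the two ends of the path at B3LYP-D3(BJ)/def2-SVP in the gas phase that comes to 3.8 kcal/mol.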